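Notes to self on `c1cc([C:5]([CH2:7][O:8][CH:6]=[CH2:4])=[CH2:9])ccn1>>c1cc([C:5](=[CH2:7])[CH2:9][CH2:4][CH:6]=[O:8])ccn1`. Start from the drawing. In `c1cc([C:5]([CH2:7][O:8][CH:6]=[CH2:4])=[CH2:9])ccn1` the oxygen O8 carries a vinyl group (C6 and C4) on one side and the methylene C7 on the other. C7 hangs on C5, which also holds the methylene end C9 and a pyridine ring attached through the carbon opposite the nitrogen. C4 and C9 are both plain methylene ends. To reach `c1cc([C:5](=[CH2:7])[CH2:9][CH2:4][CH:6]=[O:8])ccn1`, C4-C9 forms and O8-C7 breaks. C6-O8 rises to a double bond and C7-C5 rises to a double bond. C4-C6 drops to a single bond and C5-C9 drops to a single bond. The reacting atoms make a ring of six atoms at the transition state, and its shape is a chair. The pyridine ring stays on C5 throughout, and the product ends in an aldehyde group.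

What would one say with only the structures in hand? The forecaster reasoned that the ring substituent on the central allyl carbon should trim the barrier slightly against an unsubstituted parent ether. It thought that the ring would stabilise whatever character develops at C5 on the way. It reasoned that the ring would stay conjugated along the whole path. With both termini unsubstituted, the chair was expected to cost nothing extra. For the reaction energy the forecaster argued that trading the ether for an aldehyde should release a good deal of energy, and it expected a little extra from the new double bond next to the ring, mistakenly counting that bond as a gain when it only replaces the already conjugated C5-C9 double bond.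

Convention for everything below: energies are given in electronic energy at ωB97M-V/def2-TZVP//B3LYP-D3(BJ)/def2-SVP in the gas phase, unless something else is named, and a barrier is counted from the reactant at its lowest located minimum. The saddle point then stands at a barrier of 30.5 kcal/mol in electronic energy above the reactant at its lowest located minimum at ωB97M-V/def2-TZVP//B3LYP-D3(BJ)/def2-SVP in the gas phase. On the height of that climb, the blind forecast of 27.0 kcal/mol for the barrier in electronic energy above the reactant at its lowest located minimum at ωB97M-V/def2-TZVP//B3LYP-D3(BJ)/def2-SVP in the gas phase lies 3.5 kcal/mol under the calculated value. The blind forecast of -22.0 kcal/mol for the reaction energy in electronic energy between the separate, relaxed molecules of the two sides at ωB97M-V/def2-TZVP//B3LYP-D3(BJ)/def2-SVP in the gas phase lies 3.5 kcal/mol under the calculated value.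

Now the same saddle point in other kinds of energy. Adding vibrations at their ground level: going from electronic energy to electronic energy with zero-point energy at B3LYP-D3(BJ)/def2-SVP in the gas phase lowers the barrier, counted from the reactant at its lowest located minimum, by 1.4 kcal/mol. The next rung is a barrier of 28.6 kcal/mol in enthalpy above the reactant at its lowest located minimum at ωB97M-V/def2-TZVP//B3LYP-D3(BJ)/def2-SVP in the gas phase. With the harmonic entropy term included, I get a barrier of 30.2 kcal/mol in free energy (harmonic, 1 atm) above the reactant at its lowest located minimum at ωB97M-V/def2-TZVP//B3LYP-D3(BJ)/def2-SVP in the gas phase. Reminder on the Grimme treatment of low modes: each vibration's entropy is blended between a harmonic oscillator and a free rotor, leaning toward the rotor the softer the vibration is, while zero-point energy and enthalpy stay harmonic. Treated that way, the result is a barrier of 29.8 kcal/mol in free energy (low modes after Grimme, 1 atm) above the reactant at its lowest located minimum at ωB97M-V/def2-TZVP//B3LYP-D3(BJ)/def2-SVP in the gas phase. Changing the standard state leaves a barrier of 29.8 kcal/mol in free energy (low modes after Grimme, 1 M) above the reactant at its lowest located minimum at ωB97M-V/def2-TZVP//B3LYP-D3(BJ)/def2-SVP in the gas phase.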